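`C[SiH:8](C)[O:3]/[CH:4]=[CH:9]\[C:7](C1OCCO1)=[O:2]`

Let us stand at the board and read the left-hand structure. Si8 carries two methyl groups and a hydrogen, and it is bonded to O3. O3 sits on C4, which bears one hydrogen and is double-bonded to C9. C9 also bears one hydrogen and is joined to C7. C7 is a carbonyl carbon: it holds O2 in a double bond and carries a dioxolane ring. So O2 and O3 stand at the two ends of a chain of three carbons, and only O3 has the silyl group.

Here is the step as we draw it: `C[SiH:8](C)[O:3]/[CH:4]=[CH:9]\[C:7](C1OCCO1)=[O:2]>>C[SiH:8](C)[O:2]/[C:7](C1OCCO1)=[CH:9]\[CH:4]=[O:3]`.

The step drawn here, read from left to right, is a 1,5-shift of a silyl group between the two oxygens of a silyl enol ether of a 1,3-dicarbonyl compound.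

We read the changes off the two structures. O2-Si8 forms. O3-Si8 breaks. C7-C9 rises to a double bond. C4-O3 rises to a double bond. O2-C7 drops to a single bond. C9-C4 drops to a single bond.

How high is the saddle point between these two structures? Is that height one number or several, once we leave the bare electronic energy? And how does the end of the path stand against its start?

We need a common footing: barriers are counted from the reactant at its lowest located minimum; unless something else is named they are given in electronic energy, in the gas phase, at ωB97M-V/def2-TZVP//B3LYP-D3(BJ)/def2-SVP.

We begin with the bare energies, and the calculation assigns the saddle point a barrier of 8.4 kcal/mol in electronic energy above the reactant at its lowest located minimum at ωB97M-V/def2-TZVP//B3LYP-D3(BJ)/def2-SVP in the gas phase. With the vibrational ground state included, we write down a barrier of 8.4 kcal/mol in electronic energy with zero-point energy above the reactant at its lowest located minimum at ωB97M-V/def2-TZVP//B3LYP-D3(BJ)/def2-SVP in the gas phase. Next in line on the board stands a barrier of 7.8 kcal/mol in enthalpy above the reactant at its lowest located minimum at ωB97M-V/def2-TZVP//B3LYP-D3(BJ)/def2-SVP in the gas phase. Then we turn to free energy and note a barrier of 8.9 kcal/mol in free energy (harmonic, 1 atm) above the reactant at its lowest located minimum at ωB97M-V/def2-TZVP//B3LYP-D3(BJ)/def2-SVP in the gas phase.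

The treatment of low modes after Grimme gives each vibration an entropy between that of a harmonic oscillator and that of a free rotor, closer to the rotor the softer the vibration, and it keeps zero-point energy and enthalpy harmonic.

With that treatment, the saddle point has a barrier of 9.0 kcal/mol in free energy (low modes after Grimme, 1 atm) above the reactant at its lowest located minimum at ωB97M-V/def2-TZVP//B3LYP-D3(BJ)/def2-SVP in the gas phase. Now we change the standard state, and the harmonic treatment comes out as a barrier of 8.9 kcal/mol in free energy (harmonic, 1 M) above the reactant at its lowest located minimum at ωB97M-V/def2-TZVP//B3LYP-D3(BJ)/def2-SVP in the gas phase. The treatment of low modes, on that same standard state, comes out as a barrier of 9.0 kcal/mol in free energy (low modes after Grimme, 1 M) above the reactant at its lowest located minimum at ωB97M-V/def2-TZVP//B3LYP-D3(BJ)/def2-SVP in the gas phase.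

Going from electronic energy to free energy (low modes after Grimme, 1 M) at B3LYP-D3(BJ)/def2-SVP in the gas phase moves the barrier, counted from the reactant at its lowest located minimum, by 0.5 kcal/mol, which counts as about the same.

Where does the path end? The step shows a -2.0 kcal/mol reaction energy in electronic energy between the minima at the two ends of the path at B3LYP-D3(BJ)/def2-SVP in the gas phase. The path has a -2.1 kcal/mol reaction energy in electronic energy between the minima at the two ends of the path at ωB97M-V/def2-TZVP//B3LYP-D3(BJ)/def2-SVP in the gas phase.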